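`FC(F)(F)[CH:8]=[CH2:4].O=[N+]([O-])c1cccc([C:5](=[O:10])[O:1][OH:2])c1>>FC(F)(F)[C@H:8]1[CH2:4][O:2]1.O=[N+]([O-])c1cccc([C:5]([OH:10])=[O:1])c1`

`NC(=O)[CH:8]=[CH2:4].O=[N+]([O-])c1cccc([C:5](=[O:10])[O:1][OH:2])c1>>NC(=O)[C@H:8]1[CH2:4][O:2]1.O=[N+]([O-])c1cccc([C:5]([OH:10])=[O:1])c1`

Taken from left to right as drawn, the one reaction is an epoxidation of an alkene by a peracid (the Prilezhaev reaction) and so is the other.

The trifluoromethyl member and the carbamoyl member have the same peracid on the left-hand side and the same carboxylic acid on the right-hand side. The peracid is a benzene ring with a nitro group and a peroxy acid group, in which C5 bears O10 and the chain of O1, O2 and H2. In the carboxylic acid, C5 bears O1 and a hydroxyl group made up of O10 and the former H2. Beside the peracid on the left-hand side of each member stands an alkene, with C4 as its methylene end and C8 as the carbon that bears the varied group. Beside the carboxylic acid on the right-hand side stands an epoxide. The epoxide is a three-membered ring. Its ring atoms are C4, C8 and O2. In both reactions, the new bonds on the right-hand side are C4-O2, C8-O2 and H2-O10, while O2-H2 and O2-O1 are lost. C4-C8 drops to a single bond, C5-O10 drops to a single bond, and O1-C5 rises to a double bond. The one group that is changed is the group on C8: a trifluoromethyl group in the trifluoromethyl member, a carbamoyl group in the carbamoyl member. On both sides of each reaction this group is bonded directly to C8, an atom whose bonds change, and it stands next to C4 and O2 only through C8.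

Two reaction energies within 1.0 kcal/mol of each other are too close to call; otherwise the more negative one is named as the lower; the same structures, those optimised in the gas phase, are used in both media; the four reaction energies are electronic energies, computed at B3LYP-D3(BJ)/def2-SVP; a reaction energy is, for both members, the difference between the separate, relaxed molecules of the two sides, left-hand side subtracted from right-hand side. In the gas phase, -48.3 kcal/mol is computed as the reaction energy of the trifluoromethyl member, -50.0 kcal/mol as that of the carbamoyl member; the carbamoyl member's reaction energy is the lower of the two, by 1.7 kcal/mol. The trifluoromethyl member's reaction energy in a conductor-like polarizable continuum model of acetonitrile amounts to -50.8 kcal/mol, the carbamoyl member's to -50.7 kcal/mol: too close to call, the difference being 0.1 kcal/mol. The carbamoyl member's reaction energy less the trifluoromethyl member's equals the energy of an exchange on paper, in which the carbamoyl member's reaction runs forwards and the trifluoromethyl member's backwards. From the gas phase to the conductor-like model of acetonitrile, -2.5 kcal/mol is the shift of the trifluoromethyl member's reaction energy and -0.7 kcal/mol that of the carbamoyl member's; the difference reads -1.7 kcal/mol in the gas phase and +0.1 kcal/mol in the conductor-like model of acetonitrile and so changes by 1.8 kcal/mol. The count for this class covers 570 pairs built from 412 reactions: one reaction energy shifts by 2.7 kcal/mol and a pair's difference by 0.3 kcal/mol (median sizes); in eight pairs out of ten the difference changes by 0.8 kcal/mol at most; 314 pairs can be ranked in the gas phase, and in the conductor-like model of acetonitrile the ranking is unchanged in 288, reversed in none and lost, as too close, in 26; this pair was itself counted. In the case of one more pair from this class, estimate the difference in the conductor-like model of acetonitrile by the one in the gas phase; eight times out of ten the two lie within 0.8 kcal/mol; the lower member stays the lower in 288 of 314 pairs that can be ranked; single reaction energies are shifted at least twice as much, 2.7 kcal/mol against 0.3 kcal/mol in the median; whether the continuum model is right in itself, these counts do not say. Carried over unchanged, this pair's difference would be off by 1.8 kcal/mol, outside the 0.8 kcal/mol allowed; and a ranking is possible in the gas phase (the carbamoyl member lower) but not in the conductor-like model of acetonitrile.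

How often such an estimate holds was counted on some computed cases of the class; for further cases it may hold less often.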